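`C[C:3]1(C)[C:5](=O)[O:1][C@H:9]1c1ccc([N+](=O)[O-])cc1`

The reactant is a four-membered ring with one oxygen atom in it. C3 carries two methyl groups and is bonded to the carbonyl carbon C5. C5 is bonded to the ring oxygen O1, and O1 to C9. C9 carries one hydrogen and a phenyl ring with a nitro group at its para position, and its bond to C3 closes the lactone.

The reaction as drawn is `C[C:3]1(C)[C:5](=O)[O:1][C@H:9]1c1ccc([N+](=O)[O-])cc1>>C[C:3](C)=[CH:9]c1ccc([N+](=O)[O-])cc1.O=[C:5]=[O:1]`. The step drawn here, read from left to right, is a loss of carbon dioxide from a beta-lactone ([2+2] cycloreversion to an alkene). C3-C5 and C9-O1 break. C3-C9 rises to a double bond, and O1-C5 rises to a double bond.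

How high is the saddle point between these two ends? And what becomes of that height when the kind of energy or the starting point of the count is changed?

The height needs a convention first: energies are given in electronic energy at ωB97M-V/def2-TZVP//B3LYP-D3(BJ)/def2-SVP in the gas phase, unless something else is named, and a barrier is counted from the reactant at its lowest located minimum. The calculation finds a 45.7 kcal/mol barrier in electronic energy above the reactant at its lowest located minimum at ωB97M-V/def2-TZVP//B3LYP-D3(BJ)/def2-SVP in the gas phase.

What does zero-point energy do to this figure? With that term included, the step has a 43.1 kcal/mol barrier in electronic energy with zero-point energy above the reactant at its lowest located minimum at ωB97M-V/def2-TZVP//B3LYP-D3(BJ)/def2-SVP in the gas phase. Seen as a shift, going from electronic energy to electronic energy with zero-point energy at B3LYP-D3(BJ)/def2-SVP in the gas phase lowers the barrier, counted from the reactant at its lowest located minimum, by 2.6 kcal/mol.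

Where does enthalpy place the saddle point? Here the step shows a 43.5 kcal/mol barrier in enthalpy above the reactant at its lowest located minimum at ωB97M-V/def2-TZVP//B3LYP-D3(BJ)/def2-SVP in the gas phase. As a shift, going from electronic energy to enthalpy at B3LYP-D3(BJ)/def2-SVP in the gas phase lowers the barrier, counted from the reactant at its lowest located minimum, by 2.2 kcal/mol.

Free energy is the next kind to ask about. The harmonic treatment arrives at a 42.4 kcal/mol barrier in free energy (harmonic, 1 atm) above the reactant at its lowest located minimum at ωB97M-V/def2-TZVP//B3LYP-D3(BJ)/def2-SVP in the gas phase. As a shift, going from electronic energy to free energy (harmonic, 1 atm) at B3LYP-D3(BJ)/def2-SVP in the gas phase lowers the barrier, counted from the reactant at its lowest located minimum, by 3.4 kcal/mol.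

What does the treatment of the low modes change? Treated after Grimme, they bring a 42.6 kcal/mol barrier in free energy (low modes after Grimme, 1 atm) above the reactant at its lowest located minimum at ωB97M-V/def2-TZVP//B3LYP-D3(BJ)/def2-SVP in the gas phase.

One choice remains among the kinds of energy. A standard state is the fixed pressure or concentration of each species to which a free energy is referred. With a concentration as the reference, the harmonic treatment arrives at a 42.4 kcal/mol barrier in free energy (harmonic, 1 M) above the reactant at its lowest located minimum at ωB97M-V/def2-TZVP//B3LYP-D3(BJ)/def2-SVP in the gas phase. The treatment after Grimme, with that same reference, brings a 42.6 kcal/mol barrier in free energy (low modes after Grimme, 1 M) above the reactant at its lowest located minimum at ωB97M-V/def2-TZVP//B3LYP-D3(BJ)/def2-SVP in the gas phase.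

From where is the barrier counted? One molecule enters this step, so the count has no pair of partners to start from. All figures so far start at the reactant at its lowest located minimum. The minimum at the reactant end of the path is a starting point of its own, and from there the calculation reports a 45.7 kcal/mol barrier in electronic energy above the minimum at the reactant end of the path at ωB97M-V/def2-TZVP//B3LYP-D3(BJ)/def2-SVP in the gas phase.

Where does the step lead? It ends at the alkene `CC(C)=Cc1ccc([N+](=O)[O-])cc1` and carbon dioxide, `O=C=O`.

The step has a reaction energy of -16.8 kcal/mol in electronic energy between the minima at the two ends of the path at B3LYP-D3(BJ)/def2-SVP in the gas phase.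

The step has a reaction energy of -13.4 kcal/mol in electronic energy between the minima at the two ends of the path at ωB97M-V/def2-TZVP//B3LYP-D3(BJ)/def2-SVP in the gas phase.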